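The starting material `CC(=O)N(C)[C:7]1=[C:6](C)[CH2:5][S:8](=O)(=O)[CH2:9]1` is a five-membered ring. Its double bond joins C6 and C7. C7 carries a nitrogen that bears a methyl and an acetyl group, and C6 carries a methyl group. The methylene carbons C5 and C9 sit next to these two alkene carbons and are both bonded to the sulfur S8, which bears two oxygens. In the step to the diene `[CH2:5]=[C:6](C)[C:7](=[CH2:9])N(C)C(C)=O` and sulfur dioxide `O=[S:8]=O`, the bonds C5-S8 and C9-S8 break. C5-C6 rises to a double bond, C7-C9 rises to a double bond, and C6-C7 drops to a single bond. How high is the saddle point that separates these structures? Does one figure describe it, and what happens to that figure when the kind of energy or the level of theory is changed?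

In what follows, energies are given in electronic energy at ωB97M-V/def2-TZVP//B3LYP-D3(BJ)/def2-SVP in the gas phase, unless something else is named, and a barrier is counted from the reactant at its lowest located minimum. On that footing, the step faces a 36.6 kcal/mol barrier in electronic energy above the reactant at its lowest located minimum at ωB97M-V/def2-TZVP//B3LYP-D3(BJ)/def2-SVP in the gas phase. Each further kind of energy belongs to the same saddle point and the same reactant minimum. Zero-point energy is the vibrational energy that a molecule retains in its ground vibrational state. With this term included, the calculation arrives at a 35.0 kcal/mol barrier in electronic energy with zero-point energy above the reactant at its lowest located minimum at ωB97M-V/def2-TZVP//B3LYP-D3(BJ)/def2-SVP in the gas phase. The next kind is enthalpy, with a 35.1 kcal/mol barrier in enthalpy above the reactant at its lowest located minimum at ωB97M-V/def2-TZVP//B3LYP-D3(BJ)/def2-SVP in the gas phase. Free energy comes after it, and the step has a 35.0 kcal/mol barrier in free energy (harmonic, 1 atm) above the reactant at its lowest located minimum at ωB97M-V/def2-TZVP//B3LYP-D3(BJ)/def2-SVP in the gas phase. Changing the standard state gives a 35.0 kcal/mol barrier in free energy (harmonic, 1 M) above the reactant at its lowest located minimum at ωB97M-V/def2-TZVP//B3LYP-D3(BJ)/def2-SVP in the gas phase. With the low modes treated after Grimme, the step shows a 34.8 kcal/mol barrier in free energy (low modes after Grimme, 1 atm) above the reactant at its lowest located minimum at ωB97M-V/def2-TZVP//B3LYP-D3(BJ)/def2-SVP in the gas phase. The same treatment in the other standard state leads to a 34.8 kcal/mol barrier in free energy (low modes after Grimme, 1 M) above the reactant at its lowest located minimum at ωB97M-V/def2-TZVP//B3LYP-D3(BJ)/def2-SVP in the gas phase.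

The geometries can also stay fixed while the electronic method and basis set are exchanged. With the saddle point and the minima on both sides kept as optimised at B3LYP-D3(BJ)/def2-SVP, the barrier in electronic energy above the reactant at its lowest located minimum in the gas phase comes to 22.8 kcal/mol at B3LYP-D3(BJ)/def2-SVP, 25.2 kcal/mol at B3LYP-D3(BJ)/6-31G(d), 32.1 kcal/mol at M06-2X/6-31G(d), 32.1 kcal/mol at ωB97X-D/def2-SVP and 36.6 kcal/mol at ωB97M-V/def2-TZVP. Set against the level that produced the geometries, in electronic energy in the gas phase, the change from B3LYP-D3(BJ)/def2-SVP to B3LYP-D3(BJ)/6-31G(d)//B3LYP-D3(BJ)/def2-SVP raises the barrier, counted from the reactant at its lowest located minimum, by 2.4 kcal/mol. On the same reference, in electronic energy in the gas phase, the change from B3LYP-D3(BJ)/def2-SVP to M06-2X/6-31G(d)//B3LYP-D3(BJ)/def2-SVP raises the barrier, counted from the reactant at its lowest located minimum, by 9.3 kcal/mol. Likewise, in electronic energy in the gas phase, the change from B3LYP-D3(BJ)/def2-SVP to ωB97X-D/def2-SVP//B3LYP-D3(BJ)/def2-SVP raises the barrier, counted from the reactant at its lowest located minimum, by 9.3 kcal/mol.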